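Student: How close can one get to the transition state of this methyl and proton shift by looking at the structures alone?

Let us begin with what the forecaster could see. It had the reactant `C[C:9](=[O:4])[NH:10][CH:3]([OH:5])[CH3:8]` and the product `C[C:9]([OH:4])([NH:10][CH:3]=[O:5])[CH3:8]`, the list of bonds that change, and the level and medium of the calculation. It had no energy, no length and no bond order. From the drawings anyone can read the task. The methyl carbon C8 sits on C3, which also bears the hydroxyl group with O5 and H5. C3 is joined through N10 to the carbonyl carbon C9, whose oxygen is O4. In the product C8 stands on C9 and the former H5 on O4. So C3-C8 breaks and C8-C9 forms, while O5-H5 breaks and O4-H5 forms. The reacting atoms close a ring of six atoms at the transition state.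

Now the reasoning. The forecaster thought the methyl shift should be the hard part. It pictured C8 bridging C3 and C9, and it argued that an alkyl group would be a poor bridging partner because it has no lone pair and no pi system to support such an arrangement. The proton transfer between the two oxygens was expected to be cheap by comparison. The forecaster reasoned that N10 would keep the two carbons close enough for the bridge, yet it still expected a barrier in the range of forbidden-like alkyl shifts. The forecaster judged reactant and product to be chemically almost mirror images, so it expected a saddle point about midway. The methyl carbon should then be roughly equidistant from its two carbons, and the proton would lie about evenly between its two oxygens.

Then comes the calculation, and geometry is the place to start. For the breaking carbon-carbon bond, the path sets out from a C3-C8 distance of 1.53 Å at the reactant end of the path, and the optimised saddle point has a C3-C8 distance of 2.02 Å at the transition state. The forecast of 2.15 Å for C3-C8 is 0.13 Å longer than the calculated value and counts as a hit. The partner bond to the methyl carbon shows a C8-C9 distance of 2.20 Å.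

The proton is the next thing to look at. The hydroxyl bond has an O5-H5 distance of 0.98 Å at the reactant end of the path and reaches an O5-H5 distance of 1.50 Å at the transition state. On this length, the forecast of 1.20 Å for O5-H5 is 0.30 Å shorter than the calculated value. On the receiving side the saddle point has an O4-H5 distance of 1.06 Å. The proton thus lies closer to O4, rather than about evenly between its two oxygens as the forecaster had guessed.

How far has each bond come? A word on terms: by bond order is meant the Wiberg bond order in the IAO basis, by charge the IAO charge. For the proton, O5-H5 has covered 77% of the way to its product bond order at the transition state, and O4-H5 has covered 76% of the way to its product bond order. For the methyl group, C3-C8 has covered 54% of the way to its product bond order, and C8-C9 has covered 34% of the way to its product bond order. The calculation adds that on average the four forming and breaking bonds stand at 60% of their change in bond order. Regarding where the saddle point lies, the blind forecast that the transition state would be central holds: the saddle point is central.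

Along the way, the path runs in one stage, and along the path C8-C9 lags behind O5-H5. The saddle point carries a single imaginary frequency of 714i cm-1, and of the stretching of the four forming and breaking bonds in the imaginary mode, O5-H5 makes up 47%.

That leaves the height of the climb. The convention for the energies: what follows is electronic energy at B3LYP-D3(BJ)/def2-SVP in the gas phase wherever nothing else is named, with each barrier counted from the minimum at the reactant end of the path. The two ends of the path are separated by a 1.6 kcal/mol reaction energy in electronic energy between the minima at the two ends of the path at B3LYP-D3(BJ)/def2-SVP in the gas phase. With the other functionals, the same geometries give a barrier of 86.1 kcal/mol in electronic energy above the minimum at the reactant end of the path at M06-2X/def2-TZVP//B3LYP-D3(BJ)/def2-SVP in the gas phase. They also give a barrier of 85.3 kcal/mol in electronic energy above the minimum at the reactant end of the path at ωB97M-V/def2-TZVP//B3LYP-D3(BJ)/def2-SVP in the gas phase. At the level of the geometry itself the molecule faces a barrier of 84.3 kcal/mol in electronic energy above the minimum at the reactant end of the path at B3LYP-D3(BJ)/def2-SVP in the gas phase. The blind forecast of 62.0 kcal/mol for the barrier in electronic energy above the minimum at the reactant end of the path at B3LYP-D3(BJ)/def2-SVP in the gas phase lies 22.3 kcal/mol under the calculated value.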